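How much does the barrier of this step differ from one level of theory to another?

Start with the ring of atoms in which the bonds change, and with the reaction as drawn: `c1ccc([N+:6](=[CH2:4])[O-:3])cc1.C[C:1]#[C:7]CC#N>>C[C:1]1=[C:7](CC#N)[O:3][N:6](c2ccccc2)[CH2:4]1`. At the saddle point the reacting atoms C4, N6, O3, C7 and C1 form a ring of five atoms.

Now read the left side atom by atom. C4 is a methylene carbon, doubly bonded to N6. N6 bears the phenyl group and a formal positive charge, and the O3 attached to it bears a formal negative charge. In the second molecule, C1 and C7 are joined by a triple bond. C1 carries a methyl group, and C7 carries a methylene group with the cyano group on it. On the right side, C4-C1 is a new bond and O3-C7 is a new bond, so two bonds form. C4-N6 drops to a single bond, and C1-C7 is a double bond in the product.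

The step drawn here, read from left to right, is a 1,3-dipolar cycloaddition of a nitrone to an alkyne.

Now to your question. The saddle point and the minima on both sides were optimised at B3LYP-D3(BJ)/def2-SVP, and that is the geometry's own level. Every other level here is a single point on those geometries. How high is the barrier at each level? What do the reaction energies come to? And how large is each shift against the geometry's own level?

Unless something else is named, an energy here is an electronic energy at B3LYP-D3(BJ)/def2-SVP in the gas phase and a barrier is counted from the separated molecules. For this pair of molecules, the calculation finds a 3.7 kcal/mol barrier above the separated molecules, in electronic energy at B3LYP-D3(BJ)/def2-SVP in the gas phase. A single point on the same structures gives a 6.3 kcal/mol barrier above the separated molecules, in electronic energy at M06-2X/6-31G(d)//B3LYP-D3(BJ)/def2-SVP in the gas phase. The remaining single point gives a 6.9 kcal/mol barrier above the separated molecules, in electronic energy at ωB97X-D/def2-SVP//B3LYP-D3(BJ)/def2-SVP in the gas phase.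

Now the reaction energies, for the same two sides and in the same order of levels. The optimised structures start us with a reaction energy of -54.5 kcal/mol between the separate, relaxed molecules of the two sides, in electronic energy at B3LYP-D3(BJ)/def2-SVP in the gas phase. The next single point gives a reaction energy of -59.0 kcal/mol between the separate, relaxed molecules of the two sides, in electronic energy at M06-2X/6-31G(d)//B3LYP-D3(BJ)/def2-SVP in the gas phase. The remaining one gives a reaction energy of -59.9 kcal/mol between the separate, relaxed molecules of the two sides, in electronic energy at ωB97X-D/def2-SVP//B3LYP-D3(BJ)/def2-SVP in the gas phase.

Last come the shifts of the barrier, taken against the geometry's own level and in the same order. Going from B3LYP-D3(BJ)/def2-SVP to M06-2X/6-31G(d)//B3LYP-D3(BJ)/def2-SVP, in electronic energy in the gas phase, raises the barrier, counted from the separated molecules, by 2.6 kcal/mol. And for the remaining level, going from B3LYP-D3(BJ)/def2-SVP to ωB97X-D/def2-SVP//B3LYP-D3(BJ)/def2-SVP, in electronic energy in the gas phase, raises the barrier, counted from the separated molecules, by 3.2 kcal/mol. Outside that comparison, ωB97M-V/def2-TZVP, which benchmarks usually find more accurate, gives this step a barrier of 9.1 kcal/mol and a reaction energy of -54.5 kcal/mol on the same geometries.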